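At the reactant end of the path, before any bond has started to change, there is one molecule, `C[C@H]1C=CCO[S@@]1=O`. It is a ring of six atoms: four carbons, one sulfur and one oxygen.

What does the step make of this ring? The reaction, with labels on the reacting atoms, is `C[C@H:6]1[CH:4]=[CH:1][CH2:5][O:8][S@@:7]1=O>>C/[CH:6]=[CH:4]\[CH:1]=[CH2:5].O=[S:7]=[O:8]`. One molecule goes to two: the diene `C=C/C=C\C` and the small molecule `O=S=O`.

The step drawn here, read from left to right, is a retro-hetero-Diels-Alder loss of sulfur dioxide from a sultine to a diene.

How are the labelled atoms linked in the ring? C6 is bonded to C4, C4 is double-bonded to C1, C1 is bonded to C5, C5 is bonded to O8, O8 is bonded to S7, and S7 is bonded back to C6.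

What do these atoms carry? C6 bears a methyl group and one hydrogen. C4 and C1 carry one hydrogen each, and C5 is a methylene group with two hydrogens. O8 has only its two ring bonds. S7 bears a second oxygen, doubly bonded and outside the ring. C6 and S7 are both drawn as stereocentres, and neither remains one in the products.

Which bonds break, and which form? Two bonds break: C6-S7 and C5-O8. No pair of atoms that stood apart in the ring becomes bonded. The ring opens at these two places and the sulfur leaves with both of its oxygens.

What happens to the bonds that remain? C6-C4 rises to a double bond. C1-C5 rises to a double bond as well, and C5 becomes the methylene end of the diene. C4-C1 drops to a single bond. The chain of four carbons now runs C6, C4, C1, C5, with the methyl group still on C6, at the opposite end from C5. O8-S7 rises to a double bond, and S7 ends with two doubly bonded oxygens.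

What is the shape at the saddle point of this one step? There the six atoms C6, C4, C1, C5, O8 and S7 are the reacting atoms and form a ring of six atoms, and the transition state is endo.

Counted from the minimum at the reactant end of the path, the energies are electronic, at B3LYP-D3(BJ)/def2-SVP in the gas phase; how far a bond has come is measured by the share made of its change in Wiberg bond order from end to end of the path.

25.0 kcal/mol is the barrier, +8.3 kcal/mol the reaction energy.

The saddle point has C6-S7 at 2.32 Å (bond order 0.38) and C5-O8 at 1.94 Å (bond order 0.43).

56%: so far, on the mean, the two breaking bonds have come at the saddle point; over 276 steps of the class, computed alike, the median is 55%, and the middle eight tenths run from 53% to 57%: this step lies at the upper edge of that span, within a point of its end.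

These steps split at their median reaction energy, +7.3 kcal/mol: the less uphill half has its saddle points at a median of 54%, the other half at 56%: in this class the bonds have come less far at the saddle points of the less uphill steps; this step is of the more uphill half.

Beside two other classes computed alike, from the most downhill on, each with its median reaction energy and the median of how far the bonds have come at its saddle points: a 1,3-dipolar cycloaddition of a nitrile oxide to a nitrile, 69 steps: -52.6 kcal/mol, 21%; a transfer of two hydrogens from formic acid to a carbonyl group, drawn as one step, 198 steps: -17.6 kcal/mol, 42%; this step's class, 276 steps: +7.3 kcal/mol, 55%.

In this step's class the bonds have come within 2 points of the class's median in eight of ten or more of the steps: so much to allow for on a next step of the class; less far the less uphill that next step is.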